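Student: What happens in `C=[C:1](C)[CH:4](ON)[CH2:6][NH2:7]>>C=[C:1](C)[NH2:7].NO[CH:4]=[CH2:6]`, and how high is the barrier of this step?

Tutor: Take the bonds that have to be made and broken: C1-N7 has to form, and C1-C4 and N7-C6 have to break. A carbon-nitrogen bond forms, a carbon-carbon bond breaks, a carbon-nitrogen bond breaks and a carbon-carbon single bond becomes a double bond: this pattern the step shares with the other members of its class, steps that start from one molecule, all from two public data sets, all recomputed alike. Membership goes by the changing bonds and by which of them share an atom, not by what else the molecule bears; the largest member has 10 non-hydrogen atoms.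

The reactant is one open chain with no ring in it. C1 is an alkene carbon: it carries a methyl group and a double bond to a terminal methylene, and its remaining bond goes to C4. C4 is a saturated carbon with one hydrogen, and besides C1 and C6 it bears the oxygen of an aminooxy group, an oxygen with an amino group on it. C6 is a methylene carbon between C4 and N7. N7 is a primary amino nitrogen with two hydrogens, three bonds away from C1 along the chain. At the saddle point, C1, C4, C6 and N7 are the reacting atoms and form a ring of four atoms. The step gives two molecules: `C=[C:1](C)[NH2:7]`, where C1 now bears N7 beside its methyl and methylene groups, and `[CH2:6]=[CH:4]ON`, where C4-C6 rises to a double bond, with C4 bearing the aminooxy oxygen and one hydrogen, and C6 two hydrogens.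

Both barriers are electronic energies in the gas phase, counted from the minimum at the reactant end of the path, on geometries from B3LYP-D3(BJ)/def2-SVP. 85.1 kcal/mol at M06-2X/def2-TZVP, 85.2 kcal/mol at ωB97M-V/def2-TZVP: this step's barrier moves by +0.1 kcal/mol between the two. For that change the class's median is +0.1 kcal/mol over 419 steps computed alike; eight of ten lie between -1.2 kcal/mol and +1.2 kcal/mol; this step lies inside that span. A small median move, +0.1 kcal/mol: the allowance is what to mind; for a next step of this class computed alike, add the class's median to its barrier at M06-2X/def2-TZVP and allow 1.3 kcal/mol either way for the barrier at ωB97M-V/def2-TZVP: the sum lay that near in eight of ten or more of the steps counted. For this step the sum of 85.1 kcal/mol and the median is 85.2 kcal/mol; the barrier at ωB97M-V/def2-TZVP is 85.2 kcal/mol, 0.0 kcal/mol away, within the allowance; without the median the distance is 0.1 kcal/mol. The 419 steps counted include this step.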